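`Cl[C:7]1=[CH:4]CC[CH:2]=[CH:5]1.N#C[C:1]#[C:9]C#N`

Both reactions bring the same alkyne, `N#C[C:1]#[C:9]C#N`, with a cyano group on each of C1 and C9, to a six-membered ring that holds a diene running from C4 through C7 and C5 to C2. In both, C4-C1 and C2-C9 are the new bonds. The drawn structures also require that C4-C7 drops to a single bond, C5-C2 drops to a single bond and C7-C5 rises to a double bond. At the transition state of either reaction, the reacting atoms form a ring of six atoms.

What differs is the group on C7: chlorine in the chloro member, `Cl[C:7]1=[CH:4]CC[CH:2]=[CH:5]1`, and a methyl group in the methyl member, `C[C:7]1=[CH:4]CC[CH:2]=[CH:5]1`. C7 takes part in neither new bond. It stands directly next to C4, one end of C4-C1, and C5 lies between it and C2. How high is the barrier with each group? Does the change reach C4-C1, the new bond beside the group, differently from C2-C9, the new bond at the other end of the diene? And where does each reaction end?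

Throughout, energies are given in electronic energy at ωB97M-V/def2-TZVP//B3LYP-D3(BJ)/def2-SVP in the gas phase, unless something else is named, and a barrier is counted from the separated molecules. In the calculation, going from the methyl member to the chloro member raises the barrier in electronic energy above the separated molecules at ωB97M-V/def2-TZVP//B3LYP-D3(BJ)/def2-SVP in the gas phase by 1.7 kcal/mol, from 13.1 kcal/mol to 14.8 kcal/mol.

The two forming bonds can now be read at each transition state, beginning with the chloro member, where the group on C7 stands beside C4: C2-C9 at the transition state of the chloro member, 2.39 Å, is longer than C4-C1, 2.24 Å. Turning to the methyl group on C7, C4-C1 at the transition state of the methyl member, 2.25 Å, is shorter than C2-C9, 2.37 Å. How far have the two bonds come in each member? The bond orders are of Wiberg's kind, in the IAO basis, at B3LYP-D3(BJ)/def2-SVP. Set side by side, the two members are about the same in the C4-C1 distance, the C2-C9 distance, the share of its change in bond order that C4-C1 has made and the share of its change in bond order that C2-C9 has made, all at the transition state. As for the place of the saddle point on the path, the transition state is early in both members.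

Each reaction ends in a bicyclic product that keeps its group on C7, with C7-C5 and C1-C9 drawn as double bonds. The reaction energy in electronic energy between the separate, relaxed molecules of the two sides at ωB97M-V/def2-TZVP//B3LYP-D3(BJ)/def2-SVP in the gas phase for the methyl member, -62.3 kcal/mol, is lower than that for the chloro member, -59.6 kcal/mol. For a second pair of barriers, the barrier in electronic energy above the separated molecules at B3LYP-D3(BJ)/def2-SVP in the gas phase for the chloro member, 9.5 kcal/mol, is higher than that for the methyl member, 8.0 kcal/mol.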